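At the reactant end of the path, before any bond has started to change, two molecules are present: the azide `N#CCN=[N+]=[N-]` and the alkyne `C#CC1CC1`. The whole reaction, with its reacting atoms labelled, is `N#CC[N:3]=[N+:9]=[N-:2].C1CC1[C:7]#[CH:6]>>N#CC[n:3]1[n:9][n:2][c:7](C2CC2)[cH:6]1`. The step drawn here, read from left to right, is a 1,3-dipolar cycloaddition of an azide to an alkyne.

The azide is a chain of three nitrogens. N3 is the inner end of that chain: it carries a methylene carbon, and this methylene carbon carries the cyano group. N9 is the middle nitrogen, with a formal positive charge, and it bears no substituent. N2 is the outer end, with a formal negative charge, and it is bonded to N9 alone. The cyano group stands one carbon away from N3, and its carbon-nitrogen triple bond appears unchanged in the product. In the alkyne, C6 and C7 are joined by the triple bond. C6 is the end carbon and carries one hydrogen. C7 is the inner carbon and carries the cyclopropyl group. That group is a saturated ring of three carbons, attached through one of them, and it too stays intact in the product.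

Two new bonds are needed. N3-C6 forms between the substituted nitrogen and the hydrogen-bearing alkyne carbon. N2-C7 forms between the outer nitrogen and the alkyne carbon that bears the cyclopropyl group. Each substituted end of one partner is therefore joined to an unsubstituted end of the other. The product `N#CC[n:3]1[cH:6][c:7](C2CC2)[n:2][n:9]1` holds a five-membered ring of three nitrogens and two carbons. Around that ring the atoms run N3, N9, N2, C7, C6 and back to N3, so C6 stands between the two substituted ring atoms and keeps its hydrogen. No atom leaves either partner, and no connection between atoms is lost. N3-N9 and N9-N2 are drawn as double bonds in the azide and are ring bonds in the product. C6-C7 is a triple bond in the alkyne and is likewise a ring bond in the product. The methylene carbon stays on N3 throughout, and the cyclopropyl group stays on C7.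

Energies are electronic, at B3LYP-D3(BJ)/def2-SVP in the gas phase, counted from the complex of the two partners; how far a bond has come means the share made of its change in Wiberg bond order between the path's two ends. 18.5 kcal/mol is the barrier, -68.7 kcal/mol the reaction energy. At the saddle point N3-C6 measures 2.21 Å (bond order 0.27) and N2-C7 measures 2.20 Å (bond order 0.28). 22%: so far, on the mean, the two forming bonds have come at the saddle point; over 145 steps of the class, computed alike, the median is 22%, and the middle eight tenths run from 21% to 24%: this step lies at that median. Up to a reaction energy of -66.6 kcal/mol, their median, these steps make up the more downhill half, with saddle points at a median of 21%; the other half at 22%: within a point of each other: in this class the two halves do not part; this step is of the more downhill half. Three classes, computed alike and ordered by their median reaction energies, each with that median and, behind it, the median of how far the bonds have come at its saddle points: this step's class, 145 steps: -66.6 kcal/mol, 22%; a transfer of two hydrogens from formic acid to a carbonyl group, drawn as one step, 66 steps: -17.7 kcal/mol, 42%; a [2+2] cycloreversion of a cyclobutanone to a ketene and an alkene, 32 steps: +22.7 kcal/mol, 52%. In this step's class the bonds have come within 2 points of the class's median in eight of ten or more of the steps: so much to allow for on a next step of the class.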